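Methyl member: `C[N+:2]([B-:6](F)(F)[CH2:3][CH:1]=[CH2:7])=[C:8](C)C>>C[N:2]([B:6](F)F)[C:8](C)(C)[CH2:7][CH:1]=[CH2:3]`. Cyanomethyl member: `C[C:8](C)=[N+:2](CC#N)[B-:6](F)(F)[CH2:3][CH:1]=[CH2:7]>>C[C:8](C)([CH2:7][CH:1]=[CH2:3])[N:2](CC#N)[B:6](F)F`. Read from left to right, both reactions drawn here are of one class: each is a transfer of the allyl group from boron to the imine carbon within the adduct of an allylborane with an imine, over a ring of six, giving an aminoborane.

Same skeleton in both: B6 carries two fluorines and an allyl chain and is bonded to the imine nitrogen N2, with a formal plus on N2 and a formal minus on B6. N2 is double-bonded to C8, and C8 carries two methyl groups. The allyl chain runs from B6 through C3 and C1 to the terminal C7, with its double bond between C1 and C7.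

Bond changes, the same for both members: C7-C8 forms and C3-B6 breaks. C1-C3 rises to a double bond, C7-C1 drops to a single bond, and N2-C8 drops to a single bond. B6 stays on N2 and keeps both fluorines.

The one thing changed is the remaining group on N2: a methyl group in the methyl member, a cyanomethyl group in the cyanomethyl member. It stands directly on a reacting atom, N2, which loses its double bond to C8. In the cyanomethyl group, the cyano group is attached to the methylene carbon on N2, and no bond of that group changes.

Products: `[CH2:3]=[CH:1][CH2:7][C:8](C)(C)[N:2](C)[B:6](F)F` from the methyl member, `[CH2:3]=[CH:1][CH2:7][C:8](C)(C)[N:2](CC#N)[B:6](F)F` from the cyanomethyl member. Both are neutral as drawn, with the difluoroboryl boron B6 on N2, and C8 now bonded to N2, its two methyl groups and C7. The new terminal double bond lies between C1 and C3.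

Electronic energy and the gas phase apply to every barrier here; a barrier means, for both members, the height above the reactant at its lowest located minimum; two barriers that lie 1.0 kcal/mol or less apart count as too close to call; each structure is the one optimised at B3LYP-D3(BJ)/def2-SVP, whatever the level of its energy.

For the methyl member the barrier at B3LYP/def2-SVP is 14.1 kcal/mol, for the cyanomethyl member it is 10.9 kcal/mol; the gap is 3.2 kcal/mol, and the lower barrier is the cyanomethyl member's.

The barriers at B3LYP-D3(BJ)/def2-SVP are 11.4 kcal/mol for the methyl member and 8.3 kcal/mol for the cyanomethyl member; the gap is 3.1 kcal/mol, and the lower barrier is the cyanomethyl member's.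

The methyl member's barrier moves by -2.7 kcal/mol from B3LYP/def2-SVP to B3LYP-D3(BJ)/def2-SVP, the cyanomethyl member's by -2.6 kcal/mol; the gap, the cyanomethyl member's barrier less the methyl member's, goes from -3.2 kcal/mol to -3.1 kcal/mol: a move of 0.1 kcal/mol.

Among 101 counted pairs that 97 reactions of the class form, the median size of a barrier's move is 1.5 kcal/mol, that of a gap's move 0.3 kcal/mol; 1.1 kcal/mol or less is the move of eight gaps in ten; among the 73 pairs with a called gap at B3LYP/def2-SVP the order is the same at B3LYP-D3(BJ)/def2-SVP for 64, the other way round for none and too close to call for 9; the count takes in this pair too.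

With a further pair of the class in view, the estimate of the gap at B3LYP-D3(BJ)/def2-SVP is the gap at B3LYP/def2-SVP, to within 1.1 kcal/mol in eight cases of ten; a single barrier is another matter: its median move, 1.5 kcal/mol, is at least twice the gap's, 0.3 kcal/mol; the 1.1 kcal/mol comes from the spread of the gaps' moves and says nothing of the error of either level.

Here the gap moves by 0.1 kcal/mol, which is within the allowance of 1.1 kcal/mol; the order of the two holds, with the cyanomethyl member the lower at B3LYP/def2-SVP as at B3LYP-D3(BJ)/def2-SVP.

How often such an estimate holds was counted on some computed cases of the class; for further cases it may hold less often.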